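Can you take me through this step, from its drawing to what I may carry over to a further step?

Gladly; begin with the groups on and next to the reacting atoms, and keep the drawing in front of you: `C[C:1](C)=[S+:5][O-:4].COC(OC)[C:7]#[C:8]C>>COC(OC)[C:7]1=[C:8](C)[C:1](C)(C)[S:5][O:4]1`.

The step drawn here, read from left to right, is a 1,3-dipolar cycloaddition of a sulfine (a thiocarbonyl oxide) to an alkyne.

The left side holds two molecules. In the sulfine `C[C:1](C)=[S+:5][O-:4]`, C1 carries two methyl groups and is double-bonded to S5. S5 bears a formal positive charge, and O4, attached to it, a formal negative charge. The alkyne `COC(OC)[C:7]#[C:8]C` has its triple bond between C7 and C8: C7 carries a carbon with two methoxy groups and one hydrogen, and C8 carries a methyl group.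

The right side holds one molecule, `COC(OC)[C:7]1=[C:8](C)[C:1](C)(C)[S:5][O:4]1`, whose ring has five atoms: three carbons, one sulfur and one oxygen. Two bonds form: C1-C8 joins the carbon with the two methyl groups to the alkyne carbon with the methyl group, and O4-C7 joins the oxygen to the alkyne carbon with the methoxy-bearing group. C1-S5 drops to a single bond. C7-C8 is drawn triple on the left and double on the right. The formal charges on S5 and O4 are gone on the right side.

Energies, geometries and harmonic frequencies alike come from B3LYP-D3(BJ)/def2-SVP, gas phase; in this class two molecules become one; both reaction energies are taken between the separate, relaxed molecules of the two sides, the reactant side's energy being taken off the product side's; each species counts as an ideal gas at 1 atm, 298.15 K. The electronic reaction energy of this step, -57.6 kcal/mol, becomes -38.8 kcal/mol in free energy: the correction amounts to +18.8 kcal/mol. +15.8 kcal/mol is the entropy term by itself: two freely moving molecules have become one, which trades translation and rotation for vibration; the rest of the correction, +3.0 kcal/mol, is zero-point energy and thermal enthalpy. Whatever the class, over 22,021 computed steps in which two molecules become one, the largest with 28 non-hydrogen atoms, around a median of +18.1 kcal/mol, four in five of the corrections lie from +16.1 kcal/mol to +19.7 kcal/mol; for a similar step of a class not counted here: add 18.1 kcal/mol to its electronic reaction energy; margin 2.0 kcal/mol. That margin comes from the classes counted, most of them cycloadditions, and does not hold for every class: many steps that join two molecules add only about 15 kcal/mol. Counting this class alone, 679 steps give a median correction of +17.8 kcal/mol, four in five between +16.3 kcal/mol and +19.2 kcal/mol; this step lies inside that range. To estimate the reaction energy in free energy of a further step of this class, add 17.8 kcal/mol to its electronic reaction energy and allow 1.5 kcal/mol, that range's farthest reach from its median; a margin here is on the correction alone, not on the reaction energy's own accuracy. For this step the count of molecules alone leads to -39.5 kcal/mol, the calculation to -38.8 kcal/mol: a gap of 0.7 kcal/mol, inside the count's margin of 2.0 kcal/mol. The class's rule on this step: -57.6 kcal/mol plus 17.8 kcal/mol gives -39.8 kcal/mol, 1.0 kcal/mol from the computed -38.8 kcal/mol, inside the class's margin of 1.5 kcal/mol; here the coarser rule comes nearer. The def2-SVP basis is too small for the bonds of oxidised sulfur. With the geometries unchanged, a better level, ωB97M-V/def2-TZVP, gives this step an electronic reaction energy of -46.8 kcal/mol.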